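Let us take this case from the side of somebody who had no numbers. What could the forecaster see? The two drawn structures, the list of bonds that change, the method and the question. What could it not see? Any energy, any length, any bond order from the calculation.

Look at the structures yourself. The reactant is `O[c:8]1[n-:2][c+:5](O)[nH:7][cH:1]1`, a ring of five atoms: C8, N2, C5, N7 and C1. C8 and C5 each carry a hydroxy group, N7 carries a hydrogen, N2 is drawn with a negative charge and C5 with a positive one. The product is `[H]/[N:7]=[CH:1]\[C:8](O)=[N+:2]=[C-:5]O`, an open chain. Which bond has to go? C5-N7 breaks, and no atom moves from one place to another.

How did the forecaster reason from there? The forecaster reasoned that the whole cost would come from cleaving a strong ring bond and from turning a delocalized ring into a dipolar chain. It thought that the two hydroxy groups would soften this penalty only slightly. It expected the step to run steeply up in energy, so the transition state should look like the open chain. On that reasoning the forecaster expected C5 and N7 to stand beyond bonding distance at the saddle point. The forecaster concluded that the barrier should have to pay for almost the entire reaction energy.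

Now to what the calculation gives, and geometry comes before energy. The ring starts with C5-N7 at 1.35 Å at the reactant end of the path, and the saddle point has C5-N7 at 2.20 Å at the transition state. How far has the bond gone by then? A word on terms: bond orders are Wiberg bond orders in the IAO basis and charges are IAO charges, at B3LYP-D3(BJ)/def2-SVP. The calculation gives C5-N7 with a bond order of 0.38 at the transition state, and C5-N7 stands at 74% of its change in bond order. What of the other ring bonds? There the calculation gives N2-C8 with a bond order of 1.37, C8-C1 with a bond order of 1.26 and C1-N7 with a bond order of 1.57. You can track the charges on the two separating atoms as well. The calculation puts 0.40 e on C5 at the reactant end of the path and -0.25 e on N7. At the saddle point it puts 0.17 e on C5 at the transition state and -0.37 e on N7. As for the course of the path, the path has a single stage.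

Next you need energies, and these need a convention: energies are given in electronic energy at ωB97M-V/def2-TZVP//B3LYP-D3(BJ)/def2-SVP in the gas phase, unless something else is named, and a barrier is counted from the minimum at the reactant end of the path. How high is the climb? The calculation gives a barrier of 76.9 kcal/mol in electronic energy above the minimum at the reactant end of the path at ωB97M-V/def2-TZVP//B3LYP-D3(BJ)/def2-SVP in the gas phase. For the open chain against the ring it gives a reaction energy of 62.6 kcal/mol in electronic energy between the minima at the two ends of the path at ωB97M-V/def2-TZVP//B3LYP-D3(BJ)/def2-SVP in the gas phase.

That leaves the guesses, one at a time. On the distance: the blind forecast of 2.05 Å for C5-N7 at the transition state came out 0.15 Å too short, which counts as a hit. On the place of the saddle point along the path: the blind forecast that the transition state would be late holds: this is a late transition state. On the height: the blind forecast of 52.0 kcal/mol for the barrier in electronic energy above the minimum at the reactant end of the path at ωB97M-V/def2-TZVP//B3LYP-D3(BJ)/def2-SVP in the gas phase came out 24.9 kcal/mol too low.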